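Start at the two ends of the chain in `CC[CH2:10]/[CH:8]=[CH:4]\[CH:3]=[CH:11]/[C:2](F)=[CH2:7]>>CC/[CH:10]=[CH:8]/[CH:4]=[CH:3]\[CH:11]=[C:2](\F)[CH3:7]`. C10 carries the hydrogen H10 and an ethyl group, and it is joined to C8. At the far end C7 is a methylene end on C2, and C2 carries the fluorine. Between them run C8, C4, C3 and C11.

What has to change? H10-C10 breaks and H10-C7 forms. C10-C8, C4-C3 and C11-C2 each rise to a double bond, while C8-C4, C3-C11 and C2-C7 each drop to a single bond.

The step drawn here, read from left to right, is a [1,7]-sigmatropic hydrogen shift.

How hard should the shift be? The forecaster reasoned that the fluorine on C2 would help a hydrogen moving toward C7. It reasoned that the ethyl group would make the breaking bond at C10 slightly weaker. The barrier was expected to sit somewhat below that of a triene without these groups.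

And where should the step end? The product was expected to lie below the reactant. The forecaster reasoned that the alkene at C2 would gain substituents, and that fluorine and the added alkyl groups on the double bonds should lower the energy.

How high is the barrier, then? For all that follows, energies are given in electronic energy at ωB97M-V/def2-TZVP//B3LYP-D3(BJ)/def2-SVP in the gas phase, unless something else is named, and a barrier is counted from the reactant at its lowest located minimum. The calculation finds a barrier of 26.2 kcal/mol in electronic energy above the reactant at its lowest located minimum at ωB97M-V/def2-TZVP//B3LYP-D3(BJ)/def2-SVP in the gas phase. The blind forecast of 24.0 kcal/mol for the barrier in electronic energy above the reactant at its lowest located minimum at ωB97M-V/def2-TZVP//B3LYP-D3(BJ)/def2-SVP in the gas phase lies 2.2 kcal/mol under the calculated value.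

What happens to that figure when the kind of energy changes? Zero-point energy brings a barrier of 23.0 kcal/mol in electronic energy with zero-point energy above the reactant at its lowest located minimum at ωB97M-V/def2-TZVP//B3LYP-D3(BJ)/def2-SVP in the gas phase. Enthalpy comes with a barrier of 22.3 kcal/mol in enthalpy above the reactant at its lowest located minimum at ωB97M-V/def2-TZVP//B3LYP-D3(BJ)/def2-SVP in the gas phase. The free energy of activation is the difference in free energy between the transition state and the reactant. The harmonic treatment leads to a barrier of 25.1 kcal/mol in free energy (harmonic, 1 atm) above the reactant at its lowest located minimum at ωB97M-V/def2-TZVP//B3LYP-D3(BJ)/def2-SVP in the gas phase. The molar standard state gives a barrier of 25.1 kcal/mol in free energy (harmonic, 1 M) above the reactant at its lowest located minimum at ωB97M-V/def2-TZVP//B3LYP-D3(BJ)/def2-SVP in the gas phase. The treatment of low modes yields a barrier of 24.1 kcal/mol in free energy (low modes after Grimme, 1 atm) above the reactant at its lowest located minimum at ωB97M-V/def2-TZVP//B3LYP-D3(BJ)/def2-SVP in the gas phase. Its molar counterpart is a barrier of 24.1 kcal/mol in free energy (low modes after Grimme, 1 M) above the reactant at its lowest located minimum at ωB97M-V/def2-TZVP//B3LYP-D3(BJ)/def2-SVP in the gas phase.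

What does the method do when the geometries stay as they are? With the saddle point and the minima on both sides kept as optimised at B3LYP-D3(BJ)/def2-SVP, the barrier in electronic energy above the reactant at its lowest located minimum in the gas phase comes to 20.8 kcal/mol at B3LYP-D3(BJ)/def2-SVP, 22.1 kcal/mol at B3LYP-D3(BJ)/def2-TZVP, 23.2 kcal/mol at ωB97X-D/6-311+G(d,p), 22.3 kcal/mol at ωB97X-D/def2-SVP and 26.2 kcal/mol at ωB97M-V/def2-TZVP. Step by step, going from B3LYP-D3(BJ)/def2-SVP to B3LYP-D3(BJ)/def2-TZVP//B3LYP-D3(BJ)/def2-SVP, in electronic energy in the gas phase, raises the barrier, counted from the reactant at its lowest located minimum, by 1.3 kcal/mol. Next, going from B3LYP-D3(BJ)/def2-SVP to ωB97X-D/def2-SVP//B3LYP-D3(BJ)/def2-SVP, in electronic energy in the gas phase, raises the barrier, counted from the reactant at its lowest located minimum, by 1.5 kcal/mol. Finally, going from B3LYP-D3(BJ)/def2-SVP to ωB97X-D/6-311+G(d,p)//B3LYP-D3(BJ)/def2-SVP, in electronic energy in the gas phase, raises the barrier, counted from the reactant at its lowest located minimum, by 2.4 kcal/mol.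

Where does the step lead? The path ends with a reaction energy of -3.6 kcal/mol in electronic energy between the minima at the two ends of the path at ωB97M-V/def2-TZVP//B3LYP-D3(BJ)/def2-SVP in the gas phase. The same minima show a reaction energy of -4.5 kcal/mol in electronic energy between the minima at the two ends of the path at B3LYP-D3(BJ)/def2-SVP in the gas phase. The separate molecules show a reaction energy of -5.2 kcal/mol in electronic energy between the separate, relaxed molecules of the two sides at ωB97M-V/def2-TZVP//B3LYP-D3(BJ)/def2-SVP in the gas phase. The blind forecast of -5.0 kcal/mol for the reaction energy in electronic energy between the separate, relaxed molecules of the two sides at ωB97M-V/def2-TZVP//B3LYP-D3(BJ)/def2-SVP in the gas phase lies 0.2 kcal/mol over the calculated value and counts as a hit.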